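We stand at the reactant end of the path, with every bond still as drawn on the left of the board: `C[Se@@:1]([CH2:8][C:3](c1ccc(Br)cc1)=[CH2:7])=[O:2]>>C[Se:1][O:2][CH2:7][C:3](c1ccc(Br)cc1)=[CH2:8]`. The step drawn here, read from left to right, is a [2,3]-sigmatropic rearrangement of an allylic sulfoxide or selenoxide (the Mislow-Evans type).

Let us read that left side atom by atom. Se1 carries a methyl group, a double bond to O2 and a single bond to C8. C8 is a methylene carbon joined to C3. C3 bears the bromophenyl group and a double bond to the terminal methylene carbon C7. On the right side, O2 stands between Se1 and C7, Se1 keeps its methyl group, and C8 is now the terminal methylene carbon, double-bonded to C3. The bromophenyl group stays on C3 on both sides.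

Comparing the two sides, C7-O2 forms and C8-Se1 breaks. In the drawing, C7-C3 drops to a single bond, C3-C8 rises to a double bond and Se1-O2 drops to a single bond. The reacting atoms Se1, O2, C7, C3 and C8 form a ring of five atoms at the transition state.

Three questions are open, and we take each one where the walk from left to right reaches it. Two conventions go on the board now. Unless something else is named, barriers are counted from the minimum at the reactant end of the path and given in electronic energy, in the gas phase, at B3LYP-D3(BJ)/def2-SVP. The charges are IAO charges and the bond orders are of Wiberg's kind, in the IAO basis.

We watch two pairs of atoms as we walk: O2 and C7, which must join, and C8 and Se1, which must part. At 24% of the stretch of the path in which the bonds change, the electronic energy at B3LYP-D3(BJ)/def2-SVP in the gas phase is 5.9 kcal/mol above the minimum at the reactant end of the path, with C7-O2 at 2.41 Å (bond order 0.14), C8-Se1 at 2.25 Å (0.64).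

Now the saddle point. Where on the stretch does the transition state lie? The transition state lies at 46% of the stretch of the path in which the bonds change. How high is that pass above the start? We get a barrier that comes to 8.7 kcal/mol above the minimum at the reactant end of the path, in electronic energy at B3LYP-D3(BJ)/def2-SVP in the gas phase, and right beside it stands a barrier that comes to 16.4 kcal/mol above the minimum at the reactant end of the path, in electronic energy at ωB97M-V/def2-TZVP//B3LYP-D3(BJ)/def2-SVP in the gas phase. How do we class this transition state, early or late? Early or late is judged here by the bond orders: on average the two forming and breaking bonds have come 39% of their way at the transition state (early under 40%, late over 60%), which makes it early; the place on the way, in per cent of the stretch, is a second measure. Along the path the bonds change in one stage.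

We turn again to C7-O2 and C8-Se1. At 49% of the stretch of the path in which the bonds change, the electronic energy at B3LYP-D3(BJ)/def2-SVP in the gas phase is 8.6 kcal/mol above the minimum at the reactant end of the path, with C7-O2 at 2.06 Å (bond order 0.38), C8-Se1 at 2.49 Å (0.41). The path goes on beyond the point at 49% of that stretch: the energy there is still 28.1 kcal/mol above the minimum at the product end of the path. The step as a whole carries a -19.5 kcal/mol reaction energy between the minima at the two ends of the path, in electronic energy at B3LYP-D3(BJ)/def2-SVP in the gas phase.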